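To get from left to right in `O=[C:2]=[CH:5]Br.CC(C)[C:7](C)=[C:8]=O>>CC(C)[C@:7]1(C)[C:2](=O)[C@@H:5](Br)[C:8]1=O`, the bonds that have to be made are C5-C8 and C2-C7. As drawn, from left to right, this step is a [2+2] cycloaddition of two ketenes to a cyclobutane-1,3-dione. Two bonds already present change in order: C5-C2 drops to a single bond, and C7-C8 drops to a single bond. Every atom of both ketenes ends up in the product, with nothing split off.

The molecule on the left, `O=[C:2]=[CH:5]Br`, is bromoketene. Its C2 is the central ketene carbon, double-bonded to oxygen on one side and to C5 on the other. C5 is the end carbon, and it bears one bromine and one hydrogen. The other molecule, `CC(C)[C:7](C)=[C:8]=O`, is also a ketene, with C8 as its central carbon, double-bonded to oxygen and to C7. C7 is its end carbon, and it bears a methyl group and an isopropyl group, with no hydrogen on it.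

The pairing is crossed: each new bond joins the central carbon of one ketene to the end carbon of the other. C5, the end carbon of bromoketene, bonds to C8, the central carbon of the other ketene, while C2, the central carbon of bromoketene, bonds to C7, the other end carbon.

What is new in `CC(C)[C@:7]1(C)[C:2](=O)[C@@H:5](Br)[C:8]1=O` is a four-membered carbon ring, running C2, C5, C8, C7 and back to C2. C2 and C8 are now ketone carbons, C5 lies between them with its bromine and hydrogen, and C7 lies between them on the other side with its methyl and isopropyl groups. The product is drawn with its configuration specified at C5 and at C7.

Counted from the separated molecules: electronic energies, gas phase, geometries from B3LYP-D3(BJ)/def2-SVP throughout. +5.7 kcal/mol: by so much this step's barrier moves from B3LYP-D3(BJ)/def2-SVP, 18.2 kcal/mol, to ωB97M-V/def2-TZVP, 23.9 kcal/mol. The class's own record, 99 steps computed alike: a median move of +4.6 kcal/mol, eight of ten from +3.6 kcal/mol to +5.9 kcal/mol: this step lies inside that span. A next step of this class computed alike: its barrier at B3LYP-D3(BJ)/def2-SVP plus the class's median, give or take 1.3 kcal/mol, is what to expect at ωB97M-V/def2-TZVP: it held in eight of ten or more of these steps. This step's own sum, 22.8 kcal/mol, misses its barrier at ωB97M-V/def2-TZVP by 1.1 kcal/mol: within the allowance; taken as it is, the barrier at B3LYP-D3(BJ)/def2-SVP misses that at ωB97M-V/def2-TZVP by 5.7 kcal/mol; this step is one of the 99 steps counted.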